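`C/[CH:5]=[CH:9]/[CH:1]=[CH2:7].O=C[CH:2]=[CH2:6]`

A methyl group sits on C5, one end of the diene, and its other end, C7, is a methylene carbon; in acrolein a formyl group sits on C2, and C6 is a methylene carbon. The reaction as drawn is `C/[CH:5]=[CH:9]/[CH:1]=[CH2:7].O=C[CH:2]=[CH2:6]>>C[C@H:5]1[CH:9]=[CH:1][CH2:7][CH2:6][C@@H:2]1C=O`. The step drawn here, read from left to right, is a Diels-Alder reaction. Two bonds form: C7-C6 joins the two methylene ends, and C5-C2 joins the carbon bearing the methyl group to the carbon bearing the formyl group. In the same step C1-C9 rises to a double bond, while C7-C1, C9-C5 and C6-C2 each drop to a single bond. The product is a cyclohexene, whose new six-membered ring has C5 and C2 as neighbouring stereocentres, each bearing one hydrogen and its original substituent. At the saddle point the reacting atoms form a ring of six atoms, exo with respect to the formyl group, and that group is s-cis. One level throughout, B3LYP-D3(BJ)/def2-SVP, geometries and harmonic frequencies included; 298.15 K, ideal gases at 1 atm each; in this class two molecules meet at the saddle point; each barrier is taken from the separated molecules. A Gibbs free energy of activation adds to the electronic barrier the changes in zero-point energy, thermal enthalpy and, times minus the temperature, entropy. +14.9 kcal/mol: that is the correction of this step, whose barrier is 9.9 kcal/mol in electronic energy and 24.8 kcal/mol in free energy. Two molecules become one unit at the saddle point, so free motion turns into vibration: the entropy term alone comes to +13.7 kcal/mol. Counted over 3,917 of the class's steps, the correction has a median of +15.0 kcal/mol; the middle four fifths reach from +14.2 kcal/mol to +15.8 kcal/mol; the step told here lies inside that range. On a further step of the class add 15.0 kcal/mol to the electronic barrier and keep a margin of 0.8 kcal/mol: that held in at least four of five counted steps. Here: 9.9 kcal/mol plus 15.0 kcal/mol makes 24.9 kcal/mol, against 24.8 kcal/mol computed: 0.1 kcal/mol apart, inside the margin. With the geometries unchanged, a better level, ωB97M-V/def2-TZVP, gives this step an electronic barrier of 17.4 kcal/mol.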